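Which bonds does the step `CC(=O)/[CH:7]=[N+:9](/C)[O-:2].CO[CH:8]=[CH2:5]>>CO[C@H:8]1[C@@H:7](C(C)=O)[N:9](C)[O:2][CH2:5]1` make and break, and what stands at its reacting atoms? As drawn, from left to right, this step is a 1,3-dipolar cycloaddition of a nitrone to an alkene.

Two bonds have to be made, C7-C8 and O2-C5, and no drawn bond is broken outright: C7-N9 drops to a single bond, and C8-C5 drops to a single bond. The nitrone carries a formal positive charge on N9 and a formal negative charge on O2. N9 also bears a methyl group. C7 bears one hydrogen and an acetyl group, joined through its carbonyl carbon. In the alkene, C8 bears one hydrogen and a methoxy group, and C5 is a methylene end. The product carries no formal charges and holds a ring of five atoms, in the order C7, C8, C5, O2, N9. C7 and C8 are stereocentres as drawn. The transition state is exo, with the methoxy group as the reference group, and s-trans at the carbonyl group on C7.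

The geometries are those optimised in the gas phase, and a solvent model enters by single-point energies on them; one level serves throughout, B3LYP-D3(BJ)/def2-SVP, and the energies are electronic; each barrier stands above the separated molecules. For this step a barrier of 13.4 kcal/mol in the gas phase stands beside one of 15.1 kcal/mol in a conductor-like polarizable continuum model of toluene; the shift with the change of medium is +1.7 kcal/mol. In the class as counted, 489 steps, the median of the shifts is +1.6 kcal/mol, and +0.9 kcal/mol to +2.4 kcal/mol is the span of eight in ten; this step is one of the counted; it lies within that span. When a further step of the class is taken up, the barrier in the gas phase plus 1.6 kcal/mol serves as the estimate of the one in the conductor-like model of toluene; the margin that goes with the estimate is 0.8 kcal/mol, the farthest that the span runs from its median; the margin takes up the spread of the shift: how near a continuum model comes to a real solvent is another matter. Carried out on this step, the rule gives 13.4 kcal/mol plus 1.6 kcal/mol, that is 15.0 kcal/mol, beside 15.1 kcal/mol computed in the conductor-like model of toluene; the two lie 0.1 kcal/mol apart, inside the margin; with nothing added the gap would be 1.7 kcal/mol.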